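`C[Si:5](C)(C)[N:2](c1ccccc1)[CH:9]=[O:7]>>C[Si:5](C)(C)[O:7]/[CH:9]=[N:2]/c1ccccc1`

`C[Si:5](C)(C)[N:2](c1ccc(C#N)cc1)[CH:9]=[O:7]>>C[Si:5](C)(C)[O:7]/[CH:9]=[N:2]/c1ccc(C#N)cc1`

The two reactions shown share their class: either one, taken from left to right as drawn, is a 1,3-shift of a silyl group from nitrogen to oxygen.

The single change between the two structures is one group on the ring: the phenyl member has a hydrogen on the ring carbon opposite the carbon bonded to N2, and the 4-cyanophenyl member has a cyano group on that ring carbon. On the left-hand side of each reaction stands a formamide whose nitrogen, N2, carries three groups: the aromatic ring, a trimethylsilyl group attached through Si5, and the formyl carbon C9, which is double-bonded to O7. On the right-hand side stands an isomer of that molecule. Its trimethylsilyl group is attached to O7, and C9 links O7 to N2, which now carries only the ring and C9. In both reactions, Si5-O7 forms and Si5-N2 breaks; N2-C9 rises to a double bond, and C9-O7 drops to a single bond. The ring that distinguishes the members is attached directly to N2, one of the atoms whose bonds change, on each side. The cyano group sits further off, on both sides of the 4-cyanophenyl member: its ring carbon lies three ring bonds from the carbon attached to N2, and the ring separates it from N2, C9, O7 and Si5.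

Both reaction energies are defined alike: the difference between the reactant and the product, each at its lowest located minimum, with the left-hand side subtracted; a difference of 1.0 kcal/mol or less is too close to call; above that, the lower reaction energy is the more negative or less positive one; the reaction energies compared are electronic ones, for the gas phase; structures are not part of the comparison: reactants and products are those optimised at B3LYP-D3(BJ)/def2-SVP for both levels.

At B3LYP/def2-SVP the reaction energy of the phenyl member is -1.1 kcal/mol and that of the 4-cyanophenyl member -2.8 kcal/mol: the 4-cyanophenyl member is lower in reaction energy by 1.7 kcal/mol.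

At B3LYP-D3(BJ)/def2-SVP, 2.6 kcal/mol is computed as the reaction energy of the phenyl member, 0.9 kcal/mol as that of the 4-cyanophenyl member: the 4-cyanophenyl member is lower in reaction energy by 1.7 kcal/mol.

Run the 4-cyanophenyl member's reaction forwards and the phenyl member's backwards, on paper: the energy of that exchange is the 4-cyanophenyl member's reaction energy less the phenyl member's.

The shifts from B3LYP/def2-SVP to B3LYP-D3(BJ)/def2-SVP are +3.7 kcal/mol (the phenyl member) and +3.7 kcal/mol (the 4-cyanophenyl member): the difference stays at -1.7 kcal/mol, the same to the tenth.

Within the class (244 counted pairs from 171 reactions), 0.2 kcal/mol is the median size of a difference's change, 1.9 kcal/mol that of a reaction energy's shift; in eight pairs out of ten the change is 0.5 kcal/mol or less; ranking is possible at B3LYP/def2-SVP for 115 pairs: at B3LYP-D3(BJ)/def2-SVP the ranking comes out the same in 104, opposite in none, too close to call in 11; this pair was itself counted for the class.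

Given a further pair from this class, the difference at B3LYP/def2-SVP serves as the estimate at B3LYP-D3(BJ)/def2-SVP, to within 0.5 kcal/mol eight times out of ten; the lower member stays the lower in 104 of 115 pairs that can be ranked; one reaction energy alone shifts by 1.9 kcal/mol in the median, at least double the 0.2 kcal/mol of a difference; what is measured is the change of level, not the error of either level.

In this pair the difference is the same to the tenth at both settings, within the rule's 0.5 kcal/mol; at B3LYP/def2-SVP as at B3LYP-D3(BJ)/def2-SVP, the lower reaction energy belongs to the 4-cyanophenyl member.

How often such an estimate holds was counted on some computed cases of the class; for further cases it may hold less often.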